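How high is the barrier for this silyl group to move, and which number should I quote as the barrier?

Start with the drawing: `COC[C:8]1=[CH:4][C@@H:2]([SiH3:3])[CH:7]=[CH:5]1>>COC[C:8]1=[CH:5][C@H:7]([SiH3:3])[CH:2]=[CH:4]1`. The ring holds five carbons. The silyl group sits on C2, the one saturated ring carbon, and C2 has C4 and C7 as its ring neighbours. The methoxymethyl group sits on C8, which carries a double bond to C4. C7 carries a double bond to C5. Now read across the arrow. Si3-C2 breaks and Si3-C7 forms. C2-C4 rises to a double bond, and C5-C8 rises to a double bond. C7-C5 drops to a single bond, and C8-C4 drops to a single bond.

The step drawn here, read from left to right, is a [1,5]-sigmatropic shift of a silyl group around a cyclopentadiene ring.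

What would one expect from the structures alone? The forecaster reasoned that long bonds and diffuse valence orbitals should let silicon bridge two carbons at once. It expected the barrier to sit below that of a comparable hydrogen or alkyl shift, with only a remote and weakly donating substituent on the ring. For the two ends, the forecaster inferred that the methoxymethyl group would stand two bonds from the saturated carbon on both sides. It reasoned that reactant and product would have the same constitution. The forecaster judged that one methylene would insulate the ether oxygen from the ring, and it concluded that the two sides should be equal in energy.

Before any energy, we need to fix how we count: barriers are counted from the reactant at its lowest located minimum; unless something else is named they are given in electronic energy, in the gas phase, at ωB97M-V/def2-TZVP//B3LYP-D3(BJ)/def2-SVP. For the move of the silyl group from C2 to C7, the calculation gives a 14.0 kcal/mol barrier in electronic energy above the reactant at its lowest located minimum at ωB97M-V/def2-TZVP//B3LYP-D3(BJ)/def2-SVP in the gas phase. The blind forecast of 13.0 kcal/mol for the barrier in electronic energy above the reactant at its lowest located minimum at ωB97M-V/def2-TZVP//B3LYP-D3(BJ)/def2-SVP in the gas phase came out 1.0 kcal/mol too low, which counts as a hit.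

That is the number to quote under this convention, and the same saddle point carries others. Hold the geometries still and vary the method: the barrier in electronic energy above the reactant at its lowest located minimum in the gas phase, always with the saddle point and the minima on both sides as optimised at B3LYP-D3(BJ)/def2-SVP, comes to 15.4 kcal/mol at B3LYP-D3(BJ)/def2-SVP, 15.9 kcal/mol at B3LYP/6-31G(d), 15.1 kcal/mol at B3LYP-D3(BJ)/def2-TZVP, 12.9 kcal/mol at M06-2X/def2-TZVP and 14.0 kcal/mol at ωB97M-V/def2-TZVP. Each alternative can also be held against the method that made the geometries. Start with one relative of that method: set against B3LYP-D3(BJ)/def2-SVP, B3LYP/6-31G(d)//B3LYP-D3(BJ)/def2-SVP moves the barrier, counted from the reactant at its lowest located minimum, by 0.5 kcal/mol, which counts as about the same, both in electronic energy in the gas phase. A second relative comes next: set against B3LYP-D3(BJ)/def2-SVP, B3LYP-D3(BJ)/def2-TZVP//B3LYP-D3(BJ)/def2-SVP moves the barrier, counted from the reactant at its lowest located minimum, by 0.3 kcal/mol, which counts as about the same, both in electronic energy in the gas phase. The third comparison leaves that family: set against B3LYP-D3(BJ)/def2-SVP, M06-2X/def2-TZVP//B3LYP-D3(BJ)/def2-SVP lowers the barrier, counted from the reactant at its lowest located minimum, by 2.4 kcal/mol, both in electronic energy in the gas phase.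

Last, look at where the step leads. The step ends with a reaction energy of -1.0 kcal/mol in electronic energy between the minima at the two ends of the path at ωB97M-V/def2-TZVP//B3LYP-D3(BJ)/def2-SVP in the gas phase. The geometry's own method gives a reaction energy of -0.7 kcal/mol in electronic energy between the minima at the two ends of the path at B3LYP-D3(BJ)/def2-SVP in the gas phase. A third count comes to a reaction energy of 0.0 kcal/mol in electronic energy between the separate, relaxed molecules of the two sides at ωB97M-V/def2-TZVP//B3LYP-D3(BJ)/def2-SVP in the gas phase. The blind forecast of 0.0 kcal/mol for the reaction energy in electronic energy between the separate, relaxed molecules of the two sides at ωB97M-V/def2-TZVP//B3LYP-D3(BJ)/def2-SVP in the gas phase came out exactly right, which counts as a hit.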